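I start with the drawing: `Cc1cc(Oc2ccccc2)c[c:2]([N:4]=[N+:6]=[N-:9])[n:7]1>>Cc1cc(Oc2ccccc2)c[c:2]2[n:4][n:6][n:9][n:7]12`. The azide group sits on C2, a carbon of the six-membered ring. Its chain runs N4, N6, N9, and N9 is the end atom. N6 carries the formal plus charge, N9 the formal minus charge. N7 is the ring nitrogen bonded to C2. On its other side stands the ring carbon with the methyl group. The phenoxy group stands across the ring from N7. Comparing the two sides, I see one new bond: N7-N9 forms. The product holds a five-membered ring fused to the six-membered ring. As drawn, from left to right, this step is an azide-tetrazole ring closure.

I have three questions. How high is the saddle point on the way to that bond? Where does the product lie against the reactant? How far do these two numbers differ from one level to the next?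

The saddle point and the minima on both sides were optimised at B3LYP-D3(BJ)/def2-SVP. Every other level is a single point on those structures. Here the level is B3LYP-D3(BJ)/def2-SVP in the gas phase, energies are told in electronic energy and a barrier is measured from the reactant at its lowest located minimum, save where something else is named. For the closure of N7-N9, the calculation finds a barrier of 19.5 kcal/mol above the reactant at its lowest located minimum, in electronic energy at B3LYP-D3(BJ)/def2-SVP in the gas phase. The whole step comes with a reaction energy that comes to -0.2 kcal/mol between the reactant and the product, each at its lowest located minimum, in electronic energy at B3LYP-D3(BJ)/def2-SVP in the gas phase.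

Next I take B3LYP/def2-SVP. The same structures carry a barrier of 20.3 kcal/mol above the reactant at its lowest located minimum, in electronic energy at B3LYP/def2-SVP//B3LYP-D3(BJ)/def2-SVP in the gas phase. For the step as a whole I write down a reaction energy that comes to 0.9 kcal/mol between the reactant and the product, each at its lowest located minimum, in electronic energy at B3LYP/def2-SVP//B3LYP-D3(BJ)/def2-SVP in the gas phase. I also want the dispersion term on its own. At B3LYP-D3(BJ)/def2-SVP, in electronic energy, the D3(BJ) dispersion term moves the barrier, counted from the reactant at its lowest located minimum, by 0.8 kcal/mol: the two values count as about the same.

Then comes B3LYP/6-31G(d). Its single point on the saddle point gives a barrier of 17.7 kcal/mol above the reactant at its lowest located minimum, in electronic energy at B3LYP/6-31G(d)//B3LYP-D3(BJ)/def2-SVP in the gas phase. Its single points on the two minima give a reaction energy that comes to -2.3 kcal/mol between the reactant and the product, each at its lowest located minimum, in electronic energy at B3LYP/6-31G(d)//B3LYP-D3(BJ)/def2-SVP in the gas phase. The last number I need is the shift against the geometry's own level. With B3LYP-D3(BJ)/def2-SVP as the reference, B3LYP/6-31G(d)//B3LYP-D3(BJ)/def2-SVP gives a barrier, counted from the reactant at its lowest located minimum, that is 1.8 kcal/mol lower, in electronic energy in the gas phase.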